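Begin with the groups you can read off this reaction as drawn: `C[C:8](=[CH2:3])[CH2:1][C:6](C)(C)[CH:4](C)N>>C[C:8]([CH3:3])=[CH2:1].C[C:4](N)=[C:6](C)C`. This step is classed by the bonds that change in it: a carbon-hydrogen bond forms, a carbon-carbon bond breaks, a carbon-hydrogen bond breaks, two carbon-carbon single bonds become double bonds and a carbon-carbon double bond becomes a single bond; the other members are steps that start from one molecule, taken from two public data sets and computed anew, that share this pattern. In the steps of one class the same bonds change and the same ones share an atom; the members have at most 10 non-hydrogen atoms.

What is the reactant? It is an open-chain primary amine with a terminal double bond between C8 and C3. What sits at C4? An amino group, a methyl group, the hydrogen H4 and the neighbour C6. And next door? C6 is a quaternary carbon: it bears two methyl groups and is joined to C4 and to the methylene carbon C1. C1 in turn is joined to C8, and C8 bears a methyl group as well as its double bond to the methylene end C3.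

Which bonds change? The C4-H4 bond breaks and the C3-H4 bond forms, and H4 passes from C4 to C3. The chain breaks at C6-C1, the single bond between the quaternary carbon and the methylene carbon. C3-C8 drops to a single bond. What do the reacting atoms form at the saddle point? A ring of six atoms: H4, C3, C8, C1, C6 and C4.

What comes out? Two molecules. One is isobutene, where C8-C1 is the new double bond and C3 is now a methyl group carrying the former H4. The other is an amine in which C4-C6 is the new double bond: C4 bears the amino group and a methyl group, and C6 bears two methyl groups.

Both barriers count from the minimum at the reactant end of the path, at B3LYP-D3(BJ)/def2-SVP in the gas phase, with geometries and harmonic frequencies of that level; in this class one molecule passes through the saddle point. To the electronic barrier is added the change in zero-point energy, the energy that a molecule's vibrations keep even at absolute zero. The electronic barrier of this step, 51.6 kcal/mol, becomes 46.4 kcal/mol with zero-point energy: the correction amounts to -5.2 kcal/mol. In the 41 steps counted for this class the median correction is -4.3 kcal/mol, four in five from -5.2 kcal/mol to -3.6 kcal/mol; this step's correction lies at the lower end of that range. To estimate a further step of this class, take 4.3 kcal/mol off its electronic barrier and expect to be within 0.9 kcal/mol, as for at least four in five counted steps. For this step the median correction gives 47.3 kcal/mol, the computed barrier 46.4 kcal/mol: a gap of 0.9 kcal/mol, inside the margin. On the same geometries the more reliable ωB97M-V/def2-TZVP gives this step an electronic barrier of 59.8 kcal/mol.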